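Read from the drawn structures, `Br[c:7]1[cH:1][cH:2]o[cH:8]1` is a five-membered ring whose oxygen is flanked by C2 and C8. C8 is joined to C7, which bears the bromine, and C2 is joined to C1, which bears only hydrogen. The partner `CO/[CH:3]=[CH:4]/[N+](=O)[O-]` has a methoxy group on C3 and a nitro group on C4. In the step, C2-C3 forms and C8-C4 forms. C1-C7 rises to a double bond, while C1-C2, C7-C8 and C3-C4 drop to single bonds. The product `CO[C@H]1[C@H]([N+](=O)[O-])[C@H]2O[C@@H]1C=C2Br` is an oxygen-bridged bicycle, and the reacting atoms form a ring of six atoms in an endo arrangement.

The forecaster reasoned that the ring with the oxygen would give electron density to the nitro-bearing alkene. It reasoned that the methoxy group on C3 would push density back into the alkene, so the barrier should be raised relative to an alkene lacking that group. The bromine on C7 was expected to leave the barrier roughly unchanged. The forecaster argued that bond formation would cost the ring its cyclic stabilisation, so the energy released should be limited.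

A convention is needed at this point: what follows is electronic energy at ωB97M-V/def2-TZVP on geometries from B3LYP-D3(BJ)/def2-SVP in the gas phase wherever nothing else is named, with each barrier counted from the separated molecules. For the saddle point the calculation finds a barrier in electronic energy above the separated molecules at ωB97M-V/def2-TZVP//B3LYP-D3(BJ)/def2-SVP in the gas phase that comes to 24.2 kcal/mol. The blind forecast of 20.0 kcal/mol for the barrier in electronic energy above the separated molecules at ωB97M-V/def2-TZVP//B3LYP-D3(BJ)/def2-SVP in the gas phase came out 4.2 kcal/mol too low. On the energy balance of the two sides, the blind forecast of -13.0 kcal/mol for the reaction energy in electronic energy between the separate, relaxed molecules of the two sides at ωB97M-V/def2-TZVP//B3LYP-D3(BJ)/def2-SVP in the gas phase came out 1.8 kcal/mol too low, which counts as a hit.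

The same saddle point can be quoted in other kinds of energy. Zero-point energy is the vibrational energy that a molecule keeps even in its lowest vibrational state. With that term included, going from electronic energy to electronic energy with zero-point energy at B3LYP-D3(BJ)/def2-SVP in the gas phase moves the barrier, counted from the separated molecules, by 0.9 kcal/mol, which counts as about the same. As for the enthalpy, going from electronic energy to enthalpy at B3LYP-D3(BJ)/def2-SVP in the gas phase moves the barrier, counted from the separated molecules, by 0.3 kcal/mol, which counts as about the same. The free energy is a different matter: going from electronic energy to free energy (harmonic, 1 atm) at B3LYP-D3(BJ)/def2-SVP in the gas phase raises the barrier, counted from the separated molecules, by 14.6 kcal/mol. The result is a barrier in free energy (harmonic, 1 atm) above the separated molecules at ωB97M-V/def2-TZVP//B3LYP-D3(BJ)/def2-SVP in the gas phase that comes to 38.8 kcal/mol. With the other treatment of the low modes, the computed value is a barrier in free energy (low modes after Grimme, 1 atm) above the separated molecules at ωB97M-V/def2-TZVP//B3LYP-D3(BJ)/def2-SVP in the gas phase that comes to 39.3 kcal/mol. The standard state remains, and with the harmonic treatment it yields a barrier in free energy (harmonic, 1 M) above the separated molecules at ωB97M-V/def2-TZVP//B3LYP-D3(BJ)/def2-SVP in the gas phase that comes to 36.9 kcal/mol. Where both choices are changed, the outcome is a barrier in free energy (low modes after Grimme, 1 M) above the separated molecules at ωB97M-V/def2-TZVP//B3LYP-D3(BJ)/def2-SVP in the gas phase that comes to 37.4 kcal/mol.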